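All four paths start from one structure, `OC[c:8]1[cH:7][cH:9][cH:10][c:5]([O:6][CH2:11][CH:2]=[CH2:4])[cH:3]1`, and you can read their shared work straight off the drawing. Look at the chain on O6. O6-C11 breaks, C5-O6 rises to a double bond, C11-C2 rises to a double bond, and C2-C4 drops to a single bond. C4, the other end of the chain, forms a new bond to a ring carbon, and the hydroxymethyl group keeps its own bonds throughout.

Where, then, is the fork? C5 has two ring neighbours, C3 and C10. C3 stands between C5 and C8, the carbon that bears the hydroxymethyl group, and C10 stands on the other side of C5. Path 3 and path 4 form C3-C4 and arrive at `[CH2:11]=[CH:2][CH2:4][C@H:3]1[C:5](=[O:6])[CH:10]=[CH:9][CH:7]=[C:8]1CO`. Path 1 forms C10-C4 and arrives at `[CH2:11]=[CH:2][CH2:4][C@@H:10]1[CH:9]=[CH:7][C:8](CO)=C[C:5]1=[O:6]`, and path 2 forms the same bond and arrives at `[CH2:11]=[CH:2][CH2:4][C@H:10]1[CH:9]=[CH:7]C(CO)=C[C:5]1=[O:6]`. The two drawn products from C10-C4 are mirror images, but the configuration drawn at C10 is arbitrary: each path gives both enantiomers.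

There is a second fork, in the shape of the transition state. Path 3 and path 1 go through a chair, path 4 and path 2 through a boat. You now have two open questions. Does the choice of ring carbon change the barrier? Does the choice of chair or boat change it?

Let us go to the saddle points, with one convention in hand: by bond order is meant the Wiberg bond order in the IAO basis, by charge the IAO charge, at B3LYP-D3(BJ)/def2-SVP. Where do they stand along the way? The transition state is central in all four paths. Take the two chairs. The optimised structures have 2.20 Å for C10-C4 and 2.11 Å for O6-C11 at the transition state of path 1, and beside it 2.20 Å for C3-C4 and 2.11 Å for O6-C11 at the transition state of path 3. Now take the two boats, which show 2.27 Å for C10-C4 and 2.20 Å for O6-C11 at the transition state of path 2, and beside it 2.27 Å for C3-C4 and 2.18 Å for O6-C11 at the transition state of path 4.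

How high are these saddle points? For every energy from here on, barriers are counted from the reactant at its lowest located minimum; unless something else is named they are given in electronic energy, in the gas phase, at ωB97M-V/def2-TZVP//B3LYP-D3(BJ)/def2-SVP. Across the four paths, the calculation has this order: in rising order of the barrier in electronic energy above the reactant at its lowest located minimum at ωB97M-V/def2-TZVP//B3LYP-D3(BJ)/def2-SVP in the gas phase: path 3, 39.5 kcal/mol, and path 1, 40.0 kcal/mol, about the same; path 4, 44.5 kcal/mol, and path 2, 44.9 kcal/mol, about the same.

Now compare the two chairs directly. In the calculation, the barrier in electronic energy above the reactant at its lowest located minimum at ωB97M-V/def2-TZVP//B3LYP-D3(BJ)/def2-SVP in the gas phase of path 3 and that of path 1 lie 0.5 kcal/mol apart, which counts as about the same. For these two, path 3 and path 1 lie too close to name a winner. Next, set each boat beside path 3. Here the barrier in electronic energy above the reactant at its lowest located minimum at ωB97M-V/def2-TZVP//B3LYP-D3(BJ)/def2-SVP in the gas phase of path 3 lies 5.0 kcal/mol below that of path 4. Likewise, the barrier in electronic energy above the reactant at its lowest located minimum at ωB97M-V/def2-TZVP//B3LYP-D3(BJ)/def2-SVP in the gas phase of path 3 lies 5.4 kcal/mol below that of path 2.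

Do the products tell the paths apart? Taking the two sides of each reaction, in rising order of the reaction energy in electronic energy between the separate, relaxed molecules of the two sides at ωB97M-V/def2-TZVP//B3LYP-D3(BJ)/def2-SVP in the gas phase: path 3, 7.7 kcal/mol, and path 4, 7.7 kcal/mol, and path 1, 7.9 kcal/mol, and path 2, 7.9 kcal/mol, about the same.

Back to the saddle points, then. Which of the two changing bonds has come further on each chair? At the transition state of path 1, C10-C4 is less advanced than O6-C11, and at the transition state of path 3, O6-C11 is further along than C3-C4. You can ask the same of each boat. At the transition state of path 2, C10-C4 is less advanced than O6-C11, and at the transition state of path 4, O6-C11 is further along than C3-C4. Now line up the breaking bond across all four paths: in rising order of the length of O6-C11 at the transition state: path 1, 2.11 Å, and path 3, 2.11 Å, about the same; path 4, 2.18 Å, and path 2, 2.20 Å, about the same.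

Does the O6-C11 distance at the transition state go along with the barrier?

Among the four paths, in every pair that differs in both, the lower barrier in electronic energy above the reactant at its lowest located minimum at ωB97M-V/def2-TZVP//B3LYP-D3(BJ)/def2-SVP in the gas phase goes with the shorter O6-C11 distance at the transition state.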